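`C1COC(/[CH:8]=[CH:4]/[O:5][CH2:7][C:6]#[CH:2])O1>>C1COC([C@H:8]([CH:2]=[C:6]=[CH2:7])[CH:4]=[O:5])O1`

`CCOC(=O)/[CH:8]=[CH:4]/[O:5][CH2:7][C:6]#[CH:2]>>CCOC(=O)[C@H:8]([CH:2]=[C:6]=[CH2:7])[CH:4]=[O:5]`

Each of the two reactions drawn here, read from left to right, is a propargyl Claisen-type [3,3]-sigmatropic rearrangement to an allene.

The 1,3-dioxolan-2-yl member and the ethoxycarbonyl member share one reacting skeleton, a propargyl vinyl ether. In each, O5 links the alkene carbon C4 to the methylene carbon C7, and C7 carries the alkyne carbon C6, which is triply bonded to the terminal carbon C2. The second alkene carbon, C8, is doubly bonded to C4. In both members C8-C2 forms and O5-C7 breaks, and the reacting atoms form a ring of six atoms at the transition state. As drawn, C4-O5 rises to a double bond, C8-C4 drops to a single bond, C7-C6 rises to a double bond, and the triple bond C6-C2 becomes a double bond.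

The one group that is changed sits directly on C8, an atom that gains a bond. In the 1,3-dioxolan-2-yl member it is a five-membered ring holding two oxygens, joined to C8 through the carbon between those oxygens. In the ethoxycarbonyl member it is an ethyl ester group, joined to C8 through its carbonyl carbon. Each product is an aldehyde with C4 as its carbonyl carbon; C8 bears a hydrogen, the changed group, C4 and an allene made up of C2, C6 and C7, with C7 as its methylene end.

Every barrier below is an electronic energy at B3LYP-D3(BJ)/def2-SVP; a barrier means, for both members, the height above the reactant at its lowest located minimum; no lower barrier is named where the two lie within 1.0 kcal/mol; no structure is optimised anew in the solvent model: the geometries are the gas-phase ones.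

In the gas phase one finds a barrier of 26.6 kcal/mol for the 1,3-dioxolan-2-yl member and of 30.2 kcal/mol for the ethoxycarbonyl member: the two lie 3.6 kcal/mol apart, and the 1,3-dioxolan-2-yl member has the lower barrier.

The barriers in a conductor-like polarizable continuum model of acetonitrile are 27.1 kcal/mol for the 1,3-dioxolan-2-yl member and 30.6 kcal/mol for the ethoxycarbonyl member: the two lie 3.5 kcal/mol apart, and the 1,3-dioxolan-2-yl member has the lower barrier.

The 1,3-dioxolan-2-yl member's barrier moves by +0.5 kcal/mol from the gas phase to the conductor-like model of acetonitrile, the ethoxycarbonyl member's by +0.4 kcal/mol; the ethoxycarbonyl member's barrier less the 1,3-dioxolan-2-yl member's makes a gap of +3.6 kcal/mol before the change and of +3.5 kcal/mol after, a move of 0.1 kcal/mol.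

Over 79 counted pairs, made of 54 reactions of this class, the median size of a barrier's move is 0.5 kcal/mol, that of a gap's move 0.4 kcal/mol; 0.7 kcal/mol or less is the move of eight gaps in ten; the order that is called in the gas phase, in 64 pairs, stands in the conductor-like model of acetonitrile in 62, is turned round in none and is too close to call in 2; this pair is among those counted.

If a further pair of this class is in question, carry the gap over from the gas phase to the conductor-like model of acetonitrile unchanged and allow 0.7 kcal/mol, which covers eight cases of ten; a single barrier moves further, though by less than twice as much: 0.5 kcal/mol in the median against 0.4 kcal/mol; these numbers leave aside how near the continuum model comes to the truth.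

With 0.1 kcal/mol, the move of this pair's gap lies within the allowance of 0.7 kcal/mol; the 1,3-dioxolan-2-yl member has the lower barrier in the gas phase and in the conductor-like model of acetonitrile alike: the order holds.

How often such an estimate holds was counted on some computed cases of the class; for further cases it may hold less often.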